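Two bonds have to be made in `C[C:3](C)=[S+:8][O-:7].C[C:2]#[C:5]C1OCCO1>>C[C:3]1(C)[S:8][O:7][C:2](C)=[C:5]1C1OCCO1`, C3-C5 and O7-C2. As drawn, from left to right, this step is a 1,3-dipolar cycloaddition of a sulfine (a thiocarbonyl oxide) to an alkyne. The sulfine `C[C:3](C)=[S+:8][O-:7]` is a neutral molecule with separated formal charges: C3 carries two methyl groups and a double bond to S8, S8 carries the positive charge, and O7, singly bonded to S8, carries the negative charge. The alkyne `C[C:2]#[C:5]C1OCCO1` joins C2 and C5 by a triple bond. C2 bears a methyl group; C5 bears a dioxolane ring through the ring carbon that stands between the two ring oxygen atoms. The product `C[C:3]1(C)[S:8][O:7][C:2](C)=[C:5]1C1OCCO1` is one molecule without formal charges, built on a new five-membered ring in the sequence C3, S8, O7, C2, C5. In that ring C3-S8 drops to a single bond, and C5-C2, triple in the alkyne, is a double bond. No pair of atoms bonded on the left comes apart on the right. C3 ends with four single bonds, to its two methyl carbons, S8 and C5. Reaction energies are differences between the separate, relaxed molecules of the two sides; the energies are electronic, in the gas phase; both levels are run on one set of geometries, from B3LYP-D3(BJ)/def2-SVP. The reaction energy of this step is -52.6 kcal/mol at B3LYP/def2-SVP, -62.5 kcal/mol at B3LYP-D3(BJ)/def2-SVP; the shift is -9.9 kcal/mol. Among the 679 steps counted for this class, the same change of level shifts the reaction energy by -8.7 kcal/mol in the median, by -10.6 kcal/mol to -6.5 kcal/mol in eight of ten; this step, one of those counted, lies inside that span. For a further step in this class, the estimate of the reaction energy at B3LYP-D3(BJ)/def2-SVP is the value at B3LYP/def2-SVP less 8.7 kcal/mol, usually to within 2.2 kcal/mol, as far as that span reaches from the median; such a margin covers the move from one level to the other and says nothing of the error left at the second. Worked on this step, -52.6 kcal/mol less 8.7 kcal/mol makes -61.3 kcal/mol; at B3LYP-D3(BJ)/def2-SVP the calculation gives -62.5 kcal/mol, a gap of 1.2 kcal/mol, inside the margin.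

How often such an estimate holds was counted on some computed cases of the class; for further cases it may hold less often.

Oxidised sulfur needs a larger basis than def2-SVP. This step's reaction energy is better taken from ωB97M-V/def2-TZVP, which on the same geometries gives -51.5 kcal/mol.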